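I read the drawing: `Oc1cc(OC[CH:3]=[CH2:8])[c:4]c2O[C@H]3[C@@H](Cc21)O[C@]1(OC(C[C@@H]31)=O)C>>c12[c:4](c3O[C@H]4[C@@H](Cc3c(O)c2)O[C@]2(OC(=O)C[C@H]24)C)[C@@H:3]([CH2:8])CO1`.

One bond has to form: C3-C4. No drawn bond has to break. C8-C3 is a double bond in the reactant and becomes single in the product. The change drawn is an attack of an aryl radical on an allyl group that makes a five-membered ring.

Now the neighbours. C4 sits in the benzene ring and carries no hydrogen. Each of its two ring neighbours carries an oxygen. One is the ether oxygen of the allyl group. The other belongs to the next ring of the polycycle. C3 carries one hydrogen and a methylene group, and that methylene joins it to the allyl oxygen. C8 is the terminal methylene of the allyl group. The tether from C3 to C4 runs through the methylene, the oxygen and one aromatic carbon. In the product, C8 is a methylene carbon with the unpaired electron, and it hangs on C3. The lactone lies outside the drawn change.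

I have my questions. How close are C3 and C4 at the saddle point? How far has C8-C3 stretched there? What is the barrier? Where does the step finish?

The transition state has C3-C4 of length 2.37 Å at the saddle and C8-C3 measuring 1.34 Å in the transition structure. Beside that I put C8-C3 measuring 1.32 Å at the reactant end of the path. On the other side of the drawing I find a C3-C4 length of 1.52 Å at the end of the path, alongside C8-C3 measuring 1.48 Å at the path's product end.

Now the energies. The zero is the minimum on the reactant side, with gas-phase electronic energy. The source of energies and coordinates is the neural network potential OrbMol v2.

How high is the climb? I write down a barrier of 1.7 kcal/mol. And where does the step finish? I arrive at a -36.6 kcal/mol reaction energy, from start to end of the path. One starting conformer stands behind the barrier. The potential stands in for ωB97M-V with def2-TZVPD.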